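`Br[C@@H:1]1[CH2:9][C:8](c2ccccc2)=[N:3]1`

As drawn, the reactant is a four-membered ring of three carbons and one nitrogen. A bromine atom and a hydrogen stand on C1, which is bonded to N3 and to C9. C9 is a methylene group, and it links C1 to C8. C8 carries a phenyl group and is joined to N3 by the one double bond of the ring. All four ring atoms are reacting atoms, and bromine and phenyl stand directly on two of them.

The step, with its labels, is `Br[C@@H:1]1[CH2:9][C:8](c2ccccc2)=[N:3]1>>Br/[CH:1]=[N:3]/[C:8](c1ccccc1)=[CH2:9]`. Read from the two structures, C9-C1 breaks, and the ring opens to a chain with bromine on C1 and phenyl on C8. N3-C1 rises to a double bond, C9-C8 rises to a double bond, and C8-N3 drops to a single bond. The step drawn here, read from left to right, is a four-electron ring opening of a 1-azetine.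

What number does the word barrier stand for at this one saddle point? How high is that number, and how far does it move when the same structures are treated at other levels of theory? And where does the step end, relative to where it began?

What follows is electronic energy at ωB97M-V/def2-TZVP on geometries from B3LYP-D3(BJ)/def2-SVP in the gas phase wherever nothing else is named, with each barrier counted from the reactant at its lowest located minimum. For the ring opening, the calculation finds a 34.4 kcal/mol barrier in electronic energy above the reactant at its lowest located minimum at ωB97M-V/def2-TZVP//B3LYP-D3(BJ)/def2-SVP in the gas phase.

That is one figure for one saddle point, and the same geometries serve again. On the geometries optimised at B3LYP-D3(BJ)/def2-SVP, the saddle point's and those of the minima on both sides, the barrier in electronic energy above the reactant at its lowest located minimum in the gas phase comes to 31.0 kcal/mol at B3LYP-D3(BJ)/def2-SVP, 32.1 kcal/mol at B3LYP/6-31G(d), 31.9 kcal/mol at B3LYP-D3(BJ)/6-31G(d), 35.1 kcal/mol at ωB97X-D/def2-TZVP and 34.4 kcal/mol at ωB97M-V/def2-TZVP.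

Each of these figures can be read against the level on which the geometries were optimised. Against that reference, going from B3LYP-D3(BJ)/def2-SVP to B3LYP/6-31G(d)//B3LYP-D3(BJ)/def2-SVP, in electronic energy in the gas phase, raises the barrier, counted from the reactant at its lowest located minimum, by 1.2 kcal/mol. Likewise, going from B3LYP-D3(BJ)/def2-SVP to B3LYP-D3(BJ)/6-31G(d)//B3LYP-D3(BJ)/def2-SVP, in electronic energy in the gas phase, moves the barrier, counted from the reactant at its lowest located minimum, by 1.0 kcal/mol, which counts as about the same. In a further comparison, going from B3LYP-D3(BJ)/def2-SVP to ωB97X-D/def2-TZVP//B3LYP-D3(BJ)/def2-SVP, in electronic energy in the gas phase, raises the barrier, counted from the reactant at its lowest located minimum, by 4.1 kcal/mol.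

There remains the end of the path, the open chain with its two double bonds.

The ring opening shows a reaction energy in electronic energy between the minima at the two ends of the path at ωB97M-V/def2-TZVP//B3LYP-D3(BJ)/def2-SVP in the gas phase that comes to 1.5 kcal/mol.

The step shows a reaction energy in electronic energy between the minima at the two ends of the path at B3LYP-D3(BJ)/def2-SVP in the gas phase that comes to -3.1 kcal/mol.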